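On the board we have `CCC[NH2+:3][BH3-:4].c1csc([CH:1]=[O:5])c1>>CCC[NH:3][BH2:4].c1csc([CH2:1][OH:5])c1`. N3 carries a propyl group, H3 and one further hydrogen, and it is bonded to B4. B4 carries H4 and two further hydrogens. As drawn, N3 bears the plus charge and B4 the minus charge. On the other molecule, C1 carries its own hydrogen and a thiophene ring, attached at the ring carbon next to sulfur, and C1 is double-bonded to O5. Partner A is `[BH3-:4][NH2+:3]CCC`, which bears B4, N3, H4 and H3, and partner B is `[O:5]=[CH:1]c1cccs1`, which bears C1 and O5.

As drawn, from left to right, this step is a transfer of two hydrogens from an amine borane to a carbonyl group.

Two bonds form, H3-O5 and H4-C1. Two bonds break, H3-N3 and B4-H4. C1-O5 drops to a single bond. On the right-hand side we are left with B4 joined to N3, each having given up one hydrogen, with the former H4 now on C1 and the former H3 on O5.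

What would a chemist make of this from the structures alone? The forecaster reasoned that H4 is the weaker-held and more nucleophilic hydrogen. Its attack on C1 should build negative charge on O5. Once O5 has become basic enough, H3 would move across from N3. B4-H4 should be clearly stretched at the transition state. H3 should still sit essentially on N3. So the forecaster expected B4-H4 to be further along than H3-N3. The forecaster judged the barrier from the cyclic transfer of both hydrogens, counted from the complex of the two partners.

Now for the transition state itself. The path runs in one stage. The saddle point between the two ends has a single imaginary frequency of 798i cm-1. The two breaking bonds start out with H3-N3 measuring 1.03 Å at the reactant end of the path and B4-H4 measuring 1.23 Å. The optimised saddle point has 1.33 Å for H3-O5 and 1.36 Å for H4-C1 and 1.17 Å for H3-N3 and 1.40 Å for B4-H4 at the transition state. The forecast of 1.12 Å for H3-N3 is 0.05 Å shorter than the calculated value and counts as a hit. Over on boron, the forecast of 1.38 Å for B4-H4 is 0.02 Å shorter than the calculated value and counts as a hit.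

How far has each bond come? The charges are IAO charges and the bond orders are of Wiberg's kind, in the IAO basis, at B3LYP-D3(BJ)/def2-SVP. On the side of the breaking bonds, B4-H4 has made 52% of its change in bond order at the transition state, and H3-N3 has made 33% of its change in bond order. The blind forecast that B4-H4 would be further along than H3-N3 at the transition state holds: at the transition state, H3-N3 is less advanced than B4-H4. Turning to the forming bonds, H4-C1 has made 49% of its change in bond order at the transition state, and H3-O5 has made 34% of its change in bond order. The four forming and breaking bonds have made 42% of their change in bond order on average, and the transition state is central.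

Which way do the electrons run between the partners? We compare the frontier orbitals of the two molecules, and the gap from the HOMO of partner A to the LUMO of partner B at B3LYP-D3(BJ)/def2-SVP, 5.2 eV, is smaller than the gap from the HOMO of partner B to the LUMO of partner A at B3LYP-D3(BJ)/def2-SVP, 7.5 eV.

How high is the barrier, then? Unless something else is named, barriers are counted from the complex of the two partners and given in electronic energy, in the gas phase, at M06-2X/def2-TZVP//B3LYP-D3(BJ)/def2-SVP. The calculation gives a barrier of 15.3 kcal/mol at M06-2X/def2-TZVP//B3LYP-D3(BJ)/def2-SVP in the gas phase, in electronic energy, above the complex of the two partners. The blind forecast of 23.0 kcal/mol for the barrier in electronic energy above the complex of the two partners at M06-2X/def2-TZVP//B3LYP-D3(BJ)/def2-SVP in the gas phase lies 7.7 kcal/mol over the calculated value.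

What does it cost to bend each partner into its shape at the saddle point? The electronic distortion energy of partner B at B3LYP-D3(BJ)/def2-SVP in the gas phase, 16.0 kcal/mol, is smaller than that of partner A, 24.2 kcal/mol. Between the bent partners we find an electronic interaction energy of -38.8 kcal/mol between the two distorted partners at the transition state at B3LYP-D3(BJ)/def2-SVP in the gas phase.

Where does the step end? We close the board with a -15.7 kcal/mol reaction energy at M06-2X/def2-TZVP//B3LYP-D3(BJ)/def2-SVP in the gas phase, in electronic energy, between the minima at the two ends of the path.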